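On seeing `C/[CH:7]=[C:8](\N)[CH:4]=O` and `C[CH:7]1[C:4](=O)[CH:8]1N`, the forecaster thought first of a hydrogen shift tied to a ring closure. The drawn structures say what must happen. H4 starts on the formyl carbon C4 and ends on C8, the carbon that bears the amino group. The bond C4-H4 breaks, C8-H4 forms, and C4-C7 forms. In the product C4, C7 and C8 make up a ring of three carbon atoms that keeps the carbonyl group at C4, the methyl group at C7 and the amino group at C8. The bond C8-C7 drops to a single bond.

The forecaster reasoned that nothing in the reactant would make this change easy. It thought that the formyl hydrogen would be strongly bound and not acidic. It reasoned that conjugation between the amino group and the carbonyl group would be given up on the way, but that premise is mistaken: both groups sit on C8 and are only cross-conjugated, with the nitrogen lone pair delocalising toward C7. The forecaster judged that the product would lie well above the reactant in energy, and, from the same mistaken premise, that the amino group on a saturated ring carbon could no longer delocalise toward the carbonyl group. The forecaster argued that the amino group should make C8 a poor acceptor for a migrating hydride. From an energetically costly reaction the forecaster inferred a late transition state, with the ring expected to be almost closed and the hydrogen expected to be largely handed over. It reasoned that C4 could release H4 only once the ring was close to complete, so the two ring carbons should already stand inside van der Waals contact while C4-H4 should be clearly stretched. The barrier was expected to be of the kind that belongs to a forbidden-like hydrogen migration joined to the building of a small ring.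

Now the geometry of the saddle point, where the reacting atoms form a ring of four atoms. The ring-closing contact comes out in the optimised structure with a C4-C7 distance of 1.58 Å at the transition state, against a C4-C7 distance of 1.47 Å at the product end of the path. On this distance, the blind forecast of 2.05 Å for C4-C7 at the transition state was 0.47 Å too long. The bond to the migrating hydrogen starts from a C4-H4 distance of 1.12 Å at the reactant end of the path, and the saddle point has a C4-H4 distance of 1.22 Å at the transition state. The forecast of 1.35 Å for C4-H4 was 0.13 Å too long, which counts as a hit. The other contact of the hydrogen shows a C8-H4 distance of 1.67 Å, to be set beside a C8-H4 distance of 1.10 Å at the product end of the path.

How far has each bond come in electronic terms? For what is said next, charges are IAO charges and bond orders are Wiberg bond orders in the IAO basis. For the ring bond, C4-C7 has covered 82% of the way to its product bond order at the transition state. For the two bonds of the hydrogen, C4-H4 has covered 33% of the way to its product bond order, and C8-H4 has covered 23% of the way to its product bond order. The comparison of the two forming bonds is direct: the bond order of C8-H4 at the transition state, 0.21, is smaller than that of C4-C7, 0.81. The former double bond carries a bond order of 0.98 for C8-C7 at the transition state. As for the sequence, along the path C4-C7 changes before C4-H4, and along the path C4-H4 and C8-H4 change together. Along the path the bonds change in one stage, with a synchronicity of 0.61 at the transition state. On average the three forming and breaking bonds stand at 46% of their change in bond order at the transition state. Regarding the place of the saddle point on the path, the blind forecast that the transition state would be late does not hold: this is a central transition state.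

The charges on the hydrogen can be followed as well: the calculation assigns a charge of 0.09 e on H4 at the reactant end of the path and a charge of 0.10 e on H4 at the transition state.

What remains is the energy. The convention is this: barriers are counted from the minimum at the reactant end of the path; unless something else is named they are given in electronic energy, in the gas phase, at B3LYP-D3(BJ)/def2-SVP. The two ends of the path are separated by a 32.1 kcal/mol reaction energy in electronic energy between the minima at the two ends of the path at B3LYP-D3(BJ)/def2-SVP in the gas phase. Single points on the same structures yield a barrier in electronic energy above the minimum at the reactant end of the path at M06-2X/def2-TZVP//B3LYP-D3(BJ)/def2-SVP in the gas phase that comes to 80.2 kcal/mol. A second functional returns a barrier in electronic energy above the minimum at the reactant end of the path at ωB97M-V/def2-TZVP//B3LYP-D3(BJ)/def2-SVP in the gas phase that comes to 80.4 kcal/mol. The climb to the saddle point itself is a barrier in electronic energy above the minimum at the reactant end of the path at B3LYP-D3(BJ)/def2-SVP in the gas phase that comes to 80.4 kcal/mol. Here the blind forecast of 68.0 kcal/mol for the barrier in electronic energy above the minimum at the reactant end of the path at B3LYP-D3(BJ)/def2-SVP in the gas phase was 12.4 kcal/mol too low.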